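`CC(=O)[C:2](C)=[N+:8]=[N-:3].c1cc([C:9]#[CH:5])ccn1`

Student: What changes in this ring closure when the group on C9 is 4-pyridyl in one reaction and (methoxycarbonyl)methyl in the other?

Tutor: Both reactions start from the same diazo compound, `CC(=O)[C:2](C)=[N+:8]=[N-:3]`, whose C2 carries a methyl group and an acetyl group, and whose chain ends in N3. Both also use a terminal triple bond between C9 and C5, with the hydrogen on C5. Here is the 4-pyridyl reaction as drawn: `CC(=O)[C:2](C)=[N+:8]=[N-:3].c1cc([C:9]#[CH:5])ccn1>>CC(=O)[C@@:2]1(C)[N:8]=[N:3][CH:5]=[C:9]1c1ccncc1`. Two bonds form, C2-C9 and N3-C5, and a ring of five atons closes: C2, N8, N3, C5 and C9. In the drawing, C2-N8 drops to a single bond and C5-C9 drops to a double bond.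

Now for the one difference. The partner is `[CH:5]#[C:9]c1ccncc1` in the 4-pyridyl member and `[CH:5]#[C:9]CC(=O)OC` in the (methoxycarbonyl)methyl member. The varied group stands directly on C9, an atom that gains a bond. That leaves two questions open. How high is each barrier? And what happens at each of the two new bonds?

Let us fix the terms for the energies. What follows is electronic energy at ωB97M-V/def2-TZVP on geometries from B3LYP-D3(BJ)/def2-SVP in the gas phase, with each barrier counted from the separated molecules, wherever nothing else is named. In the calculation, from the (methoxycarbonyl)methyl member to the 4-pyridyl member the barrier in electronic energy above the separated molecules at ωB97M-V/def2-TZVP//B3LYP-D3(BJ)/def2-SVP in the gas phase goes up by 1.8 kcal/mol, from 14.5 kcal/mol to 16.3 kcal/mol.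

Next we look at the transition states, and the terms for them are these: by bond order is meant the Wiberg bond order in the IAO basis, by charge the IAO charge, at B3LYP-D3(BJ)/def2-SVP. The group stands on C9. The bond to ask about now is C2-C9. C2-C9 at the transition state of the (methoxycarbonyl)methyl member, 2.30 Å, is shorter than that bond at the transition state of the 4-pyridyl member, 2.36 Å. Then comes N3-C5, at the other carbon of the triple bond. N3-C5 at the transition state of the (methoxycarbonyl)methyl member, 2.16 Å, is longer than that bond at the transition state of the 4-pyridyl member, 2.08 Å.

How evenly do the two bonds of the (methoxycarbonyl)methyl member form? In the optimised structure, at the transition state of the (methoxycarbonyl)methyl member, N3-C5 and C2-C9 are about equally far along. And where on the path do these structures stand? Here the transition state is early in both members.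

What about the charges on the four atoms that gain bonds? Computed side by side, the two members are about the same in the charge on C2, the charge on N3, the charge on C9 and the charge on C5, all at the transition state.

Where does each reaction end? At the product side, the reaction energy in electronic energy between the separate, relaxed molecules of the two sides at ωB97M-V/def2-TZVP//B3LYP-D3(BJ)/def2-SVP in the gas phase for the 4-pyridyl member, -49.9 kcal/mol, is higher than that for the (methoxycarbonyl)methyl member, -52.7 kcal/mol.

Does the N3-C5 distance at the transition state go along with the barrier here?

In this pair the lower barrier in electronic energy above the separated molecules at ωB97M-V/def2-TZVP//B3LYP-D3(BJ)/def2-SVP in the gas phase goes with the longer N3-C5 distance at the transition state.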